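`C[C:4](C)=[N+:2]=[N-:8].c1ccc(C[C:1]#[CH:5])nc1`

Let us start with what you can read straight off the two structures. On the left stands a diazo compound: C4 carries two methyl groups and is bonded to N2, N2 carries the positive formal charge, and N2 is bonded to the terminal N8, which carries the negative one. Its partner is a terminal alkyne. C5 is the alkyne end and carries a hydrogen. C1 is the inner alkyne carbon and carries a methylene group, and that methylene group is joined to a pyridine ring at the carbon next to the ring nitrogen. Here is the reaction as drawn: `C[C:4](C)=[N+:2]=[N-:8].c1ccc(C[C:1]#[CH:5])nc1>>C[C:4]1(C)[N:2]=[N:8][CH:5]=[C:1]1Cc1ccccn1`. As drawn, from left to right, this step is a 1,3-dipolar cycloaddition of a diazo compound to an alkyne.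

Now compare the two sides, atom by atom. Two new bonds form, C4-C1 and N8-C5. The product holds a new ring of five atoms. That ring runs through C4, N2, N8, C5 and C1. C4-N2 drops to a single bond. C1-C5 is drawn triple on the left and double on the right. C4 keeps its two methyl groups, C1 keeps the methylene group with the pyridine ring, and C5 keeps its hydrogen. The formal charges on N2 and N8 are gone on the right.

From here on we walk along the path, from the reactant end towards the product end, and two conventions come with us. What follows is electronic energy at B3LYP-D3(BJ)/def2-SVP in the gas phase, with each barrier counted from the complex of the two partners, wherever nothing else is named. Also, by bond order is meant the Wiberg bond order in the IAO basis, by charge the IAO charge.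

Begin with the two gaps that must close, C4-C1 and N8-C5. 3% into the stretch of the path in which the bonds change, the electronic energy at B3LYP-D3(BJ)/def2-SVP in the gas phase stands at 10.5 kcal/mol above the complex of the two partners; C4-C1 is 2.67 Å long (bond order 0.06), N8-C5 is 2.58 Å long (0.06). How high is the climb from the complex? The climb comes out as a 17.9 kcal/mol barrier at B3LYP-D3(BJ)/def2-SVP in the gas phase, in electronic energy, above the complex of the two partners, and beside it stands a 19.4 kcal/mol barrier at ωB97M-V/def2-TZVP//B3LYP-D3(BJ)/def2-SVP in the gas phase, in electronic energy, above the complex of the two partners.

Where on the path does the transition state lie? The transition state is reached at 32% of the stretch of the path in which the bonds change. How far have the two forming bonds come at that point? At the transition state the two forming bonds stand, on average, at 26% of their change in bond order; under 40% counts as early and over 60% as late, so it is early; the per cent of the stretch measures something else, the place on the way. The path runs in one stage.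

Now go on along the path and look again at C4, C1, N8 and C5. 48% into the stretch of the path in which the bonds change, the electronic energy at B3LYP-D3(BJ)/def2-SVP in the gas phase stands at 13.2 kcal/mol above the complex of the two partners; C4-C1 is 2.11 Å long (bond order 0.51), N8-C5 is 2.12 Å long (0.48). The path goes on beyond the point at 48% of that stretch: the energy there is still 62.4 kcal/mol above the minimum at the product end of the path. For the whole step the calculation finds a reaction energy of -49.2 kcal/mol at B3LYP-D3(BJ)/def2-SVP in the gas phase, in electronic energy, between the minima at the two ends of the path.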